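A: The bonds to make and to break all stand in `COc1cccc[c:3]1/[CH:9]=[CH:7]/[C:1](=[OH+])[CH:6]=[CH2:8]>>COc1cccc[c:3]1[C@H:9]1[CH2:8][CH+:6][C:1](O)=[CH:7]1`. C8-C9 forms, C8-C6 drops to a single bond and C7-C9 drops to a single bond.

B: Does anything break outright?

A: As drawn, no pair of atoms comes apart: one new bond appears, two carbon-carbon double bonds and the carbonyl double bond become single, and C1-C7 becomes double.

B: Walk me along the chain in the reactant.

A: Start at the methylene end, C8. It is double-bonded to C6, C6 is joined to C1, and C1 carries the protonated carbonyl oxygen with the formal positive charge. C1 is joined to C7, and C7 is double-bonded to C9.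

B: And what hangs on C9?

A: C9 holds one hydrogen and the aryl ring, attached through C3. The methoxy group stands on the ring carbon next to C3.

B: So C8 and C9 are the two ends of a five-carbon chain, and they have to meet. What does the product look like?

A: The product `COc1cccc[c:3]1[C@@H:9]1[CH:7]=[C:1](O)[CH+:6][CH2:8]1` has a five-membered ring made of C9, C8, C6, C1 and C7.

B: Where is the positive charge drawn there?

A: On C6, next to C1, which now bears a hydroxyl group and a ring double bond. C8 is a ring methylene between C6 and C9, and C9 is a stereocentre carrying the aryl ring.

B: Do any hydrogens change place along the chain?

A: None as drawn: C8 keeps two, and C6, C7 and C9 keep one each. The drawn charge stands on oxygen at one end of the step and on C6 at the other.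

B: How high is the pass to that ring?

A: Energies are electronic, at B3LYP-D3(BJ)/def2-SVP; the barrier is counted from the minimum at the reactant end of the path; each number in a solvent rests on single points at the gas-phase geometries and is set against the gas phase; 0.5 kcal/mol or less counts as about the same.

B: The calculation finds a barrier of 25.4 kcal/mol in the gas phase for this ring closure.

A: The conductor-like model lowers the barrier by 3.2 kcal/mol in acetonitrile and lowers it by 1.7 kcal/mol in toluene.

B: SMD lowers the barrier by 4.1 kcal/mol in acetonitrile and lowers it by 2.2 kcal/mol in toluene.

A: The two continuum models part most for acetonitrile: SMD gives a barrier 0.9 kcal/mol lower than the conductor-like model.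

B: The charges are IAO charges.

A: The labelled atoms are the chain carbons C8, C6, C1, C7 and C9 and the aryl carbon C3 that holds C9; at them C8-C9 forms, C8-C6 drops to a single bond and C7-C9 drops to a single bond.

B: At the transition state the labelled atoms bear 0.21 e less charge, signs aside, than at the reactant end of the path.

A: Of every 100 steps computed alike whose labelled atoms bear over 0.10 e less charge, signs aside, at the transition state, acetonitrile in the conductor-like model lowers the barrier in 31, leaves it about the same in 36 and raises it in 33: this step is one of the 31 with the lower barrier; in SMD acetonitrile lowers this step's barrier.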